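In `C[Se@@:5](=[O:9])[C:7](C)(C)[CH2:2]CC(=O)C(F)(F)F>>C[Se:5][OH:9].C[C:7](C)=[CH:2]CC(=O)C(F)(F)F`, the reacting carbon C7 carries two methyl groups and Se5, and its neighbour C2 is a methylene carbon that holds H2. Se5 bears a methyl group and the doubly bonded O9. The step drawn here, read from left to right, is a selenoxide syn elimination. Beyond C2, the chain of the reactant `C[Se@@:5](=[O:9])[C:7](C)(C)[CH2:2]CC(=O)C(F)(F)F` runs through one further methylene carbon to a ketone carbonyl, whose carbon carries a trifluoromethyl group. H2 passes from C2 to O9: H2-C2 breaks and H2-O9 forms. C7-Se5 breaks in the same step, Se5-O9 drops to a single bond, and C2-C7 rises to a double bond. Two molecules stand on the right. One is `C[Se:5][OH:9]`, in which Se5 carries the methyl group and O9, with the former H2 on O9. The other is `C[C:7](C)=[CH:2]CC(=O)C(F)(F)F`, a ketone with a carbon-carbon double bond between C2 and C7: C7 carries two methyl groups, and C2 carries one hydrogen and the methylene carbon next to the carbonyl. One level serves throughout, B3LYP-D3(BJ)/def2-SVP, and the energies are electronic; as its zero a barrier has the reactant at its lowest located minimum; nothing was optimised in a solvent model: the gas-phase geometries are kept, and the energy in such a model is computed on them as they are. This step's barrier stands at 19.2 kcal/mol in a conductor-like polarizable continuum model of acetonitrile and at 19.0 kcal/mol in the SMD (solvation model based on density) continuum model of acetonitrile; the shift with the change of model is -0.2 kcal/mol. Taking the 148 counted steps of the class together, eight of ten shifts lie from -0.7 kcal/mol to -0.1 kcal/mol, around a median of -0.4 kcal/mol; this step, itself counted, lies within that span. Where a further step of this class comes in, take 0.4 kcal/mol off the value in the conductor-like model of acetonitrile, and the result estimates that step's barrier in the SMD model of acetonitrile, in most cases within 0.3 kcal/mol (so far does the span reach from its median); the margin is as wide as the shift scatters in the class and says nothing of a model's accuracy; with 0.3 kcal/mol of margin on 0.4 kcal/mol, eight cases of ten share the sign of the shift, while its size runs from -0.7 kcal/mol to -0.1 kcal/mol: which way is settled, how far is not. Worked through for this step, 19.2 kcal/mol less 0.4 kcal/mol equals 18.8 kcal/mol; the calculation in the SMD model of acetonitrile gives 19.0 kcal/mol, a distance of 0.2 kcal/mol, inside the margin; with nothing taken off the gap would be the same, 0.2 kcal/mol.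

How often such an estimate holds was counted on some computed cases of the class; for further cases it may hold less often.

On the same geometries the more reliable ωB97M-V/def2-TZVP puts this step's gas-phase barrier 8.4 kcal/mol higher than B3LYP-D3(BJ)/def2-SVP does.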